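As a synthetic chemist, I start with the groups on the reacting atoms, and they are plain to see in `[N-:6]=[N+:1]=[O:2].CC(C)C[CH:7]=[C:8](C)C>>CC(C)C[C@@H:7]1[O:2][N:1]=[N:6][C:8]1(C)C`. As drawn, from left to right, this step is a 1,3-dipolar cycloaddition of nitrous oxide to an alkene. On the left stand two molecules. The small one is a chain of three atoms, with O2 at one end, N6 at the other and N1 in the middle; N1 carries a formal positive charge and N6 a formal negative charge. The alkene has its double bond between C7 and C8. C7 holds one hydrogen and an isobutyl group, attached through that group's methylene carbon, while C8 holds two methyl groups and no hydrogen. On the right stands one molecule, built on a ring of five atoms that runs C7, O2, N1, N6, C8 and back to C7. Two bonds are new: O2-C7, which puts the oxygen on the carbon bearing the isobutyl group, and N6-C8, which puts the end nitrogen on the carbon bearing the two methyl groups. C7-C8 drops to a single bond, and O2-N1 drops to a single bond. The formal charges on N1 and N6 are gone from the product. C7 is a stereocentre in the ring, drawn as one configuration; C8, with its two identical methyl groups, is none. Each reaction energy is taken between the separate, relaxed molecules of the two sides; one set of geometries, optimised at B3LYP-D3(BJ)/def2-SVP, serves both levels; electronic energies in the gas phase are used throughout. This step's reaction energy reads -3.6 kcal/mol at B3LYP/def2-SVP and -8.7 kcal/mol at B3LYP-D3(BJ)/def2-SVP: a shift of -5.1 kcal/mol. Over 152 counted steps of this class, the median shift is -5.1 kcal/mol, with eight of ten between -6.3 kcal/mol and -3.9 kcal/mol; this step is among those counted and lies inside that span. For a further step in this class, the estimate of the reaction energy at B3LYP-D3(BJ)/def2-SVP is the value at B3LYP/def2-SVP less 5.1 kcal/mol, allowing 1.2 kcal/mol, that span's farthest reach from its median; such a margin covers the move from one level to the other and says nothing of the error left at the second. Worked on this step, -3.6 kcal/mol less 5.1 kcal/mol makes -8.7 kcal/mol: the value at B3LYP-D3(BJ)/def2-SVP, to the tenth.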